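Read the drawing from the hydrogen outward: `C[C:1]#[N+:7][CH-:5]/[C:2](C)=[C:10](/c1ccc(C#N)cc1)[CH3:9]>>C/[CH:1]=[N:7]/[CH:5]=[C:2](/C)[C:10](c1ccc(C#N)cc1)=[CH2:9]`. The hydrogen H9 starts on C9, a methyl carbon attached to C10, and C10 also carries a phenyl ring with a cyano group at the para position. The step drawn here, read from left to right, is a [1,6] shift of hydrogen from a methyl group, cis to the dipole on the far carbon of the vinyl group, to the nitrile carbon of a C-vinyl nitrile ylide, giving a 2-azatriene.

The reactant, `C[C:1]#[N+:7][CH-:5]/[C:2](C)=[C:10](\[CH3:9])c1ccc(C#N)cc1`, is an open chain with opposite formal charges on neighbouring atoms: plus on N7, minus on C5. The receiving carbon, C1, has a methyl group and holds no hydrogen. The chain that links C9 to C1 runs through C10, C2, C5 and N7. C2 bears a methyl group of its own. The product, `[CH2:9]=[C:10](/[C:2](C)=[CH:5]\[N:7]=[CH:1]\C)c1ccc(C#N)cc1`, is an uncharged open chain with a terminal methylene at C9. One bond to hydrogen is new on the product side: the H9-C1 bond forms, and C1 now carries the former H9 beside its methyl group. One bond to hydrogen is gone: the H9-C9 bond breaks. The triple bond at N7 is drawn as a double bond in the product. The C9-C10 bond rises to a double bond. The C10-C2 bond drops to a single bond. The C2-C5 bond rises to a double bond, and C5 is a neutral alkene carbon in the product.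

A single level serves throughout, B3LYP-D3(BJ)/def2-SVP in the gas phase, for geometries and harmonic frequencies too; throughout this class one molecule becomes another; each reaction energy is the difference between the reactant and the product, each at its lowest located minimum: what the product side has, less what the reactant side has; ideal gases, 1 atm for each species, 298.15 K: so the free energies are defined; the entropy term is the step's change of entropy times minus the temperature, and entropy that is lost gives that term a plus sign. The correction of this step is +1.0 kcal/mol: its reaction energy is -21.6 kcal/mol in electronic energy and -20.6 kcal/mol in free energy. The entropy term, taken alone, is +0.9 kcal/mol: the number of molecules does not change, so translation stays and most of rotation too; beside the entropy term stands +0.1 kcal/mol of zero-point energy and thermal enthalpy. For the 17,607 computed steps of whatever class in which one molecule becomes another, the largest with 26 non-hydrogen atoms, the middle one of the corrections is +0.1 kcal/mol; four in five stay between -1.6 kcal/mol and +3.1 kcal/mol; so the rule by the count of molecules reads, for a step of no known class: its electronic reaction energy unchanged, with 3.0 kcal/mol as the margin. Narrowed to this class (166 counted steps) the median correction is +2.2 kcal/mol and four in five fall between +1.3 kcal/mol and +3.2 kcal/mol; this step lies under that range. The class's rule gives a further step's reaction energy in free energy as its electronic reaction energy plus 2.2 kcal/mol, and its margin is 1.0 kcal/mol, that range's farthest reach from its median, which covers at least four in five of the counted steps; it is the correction's spread that the margin measures: how accurate the reaction energy is at this level is another matter. This step by the count of molecules: -21.6 kcal/mol unchanged, against -20.6 kcal/mol from the calculation, a gap of 1.0 kcal/mol, inside the count's margin of 3.0 kcal/mol. The class's rule, worked likewise: -21.6 kcal/mol plus 2.2 kcal/mol gives -19.4 kcal/mol, and that lies 1.2 kcal/mol from the computed -20.6 kcal/mol, outside the class's margin of 1.0 kcal/mol; the nearer estimate is the one by the count of molecules.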